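`COC(=O)C[C:3]#[N+:1][S-:7].COC(=O)[C:2]#[C:5]C(F)(F)F`

Two bonds have to be made, C3-C2 and S7-C5, and no bond is drawn as broken. C3-N1 and C2-C5 stay in place as ring bonds, though each is a triple bond in the reactants. The reaction as drawn is `COC(=O)C[C:3]#[N+:1][S-:7].COC(=O)[C:2]#[C:5]C(F)(F)F>>COC(=O)C[c:3]1[n:1][s:7][c:5](C(F)(F)F)[c:2]1C(=O)OC`.

As drawn, from left to right, this step is a 1,3-dipolar cycloaddition of a nitrile sulfide to an alkyne.

Take the partners one at a time. In `COC(=O)C[C:3]#[N+:1][S-:7]` a methyl ester is joined through a methylene carbon to C3, C3 is triple-bonded to N1, and N1 carries S7. N1 bears the formal positive charge and S7 the formal negative charge. In `COC(=O)[C:2]#[C:5]C(F)(F)F` the triple bond C2-C5 has an ester group on C2 and the trifluoromethyl group on C5. The chain C3, N1, S7 has C3 and S7 at its ends. C3 takes C2, the carbon with the ester group, and S7 takes C5, the carbon with the trifluoromethyl group. The methylene carbon and its ester group stay on C3 in the product, `COC(=O)C[c:3]1[n:1][s:7][c:5](C(F)(F)F)[c:2]1C(=O)OC`. The ring of that molecule has five atoms. N1 and S7 stay bonded to each other.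

What the calculation has to supply is the course of this change along the path. For the energies, the level is B3LYP-D3(BJ)/def2-SVP in the gas phase and the energies are given in electronic energy, unless something else is named; a barrier is counted from the complex of the two partners. For the two new bonds, the bond orders are of Wiberg's kind, in the IAO basis and the charges are IAO charges. How far is C3 from C2, and S7 from C5, at the opening of the stretch in which the bonds change? At 1% of the stretch of the path in which the bonds change the electronic energy at B3LYP-D3(BJ)/def2-SVP in the gas phase is 2.7 kcal/mol above the complex of the two partners, with C3-C2 at 2.91 Å (bond order 0.04), S7-C5 at 2.82 Å (0.12).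

The atoms to keep in view from here on are C3, C2, S7 and C5. The path has a single stage. Where on the stretch does the transition state lie? The transition state lies at 29% of the stretch of the path in which the bonds change.

How far have the bond changes come at that transition state? Judged by how far the bond changes have come at the transition state, 17% on average (under 40% early, over 60% late), the transition state is early; the per cent of the stretch says where it lies on the way, which is another measure.

How high is the barrier? The calculation finds a barrier in electronic energy above the complex of the two partners at B3LYP-D3(BJ)/def2-SVP in the gas phase that comes to 5.2 kcal/mol, and beside it stands a barrier in electronic energy above the complex of the two partners at ωB97M-V/def2-TZVP//B3LYP-D3(BJ)/def2-SVP in the gas phase that comes to 6.0 kcal/mol.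

C3 and C2, S7 and C5 remain the atoms to watch. What lengths and bond orders do they show at the close of the stretch? At 100% of the stretch of the path in which the bonds change the electronic energy at B3LYP-D3(BJ)/def2-SVP in the gas phase is 61.8 kcal/mol below the complex of the two partners, with C3-C2 at 1.47 Å (bond order 1.18), S7-C5 at 1.81 Å (1.13). At 100% of that stretch the path is not yet at its end: the energy there lies 19.1 kcal/mol above the minimum at the product end of the path. The reaction has a -80.9 kcal/mol reaction energy in electronic energy between the minima at the two ends of the path at B3LYP-D3(BJ)/def2-SVP in the gas phase. For steps of this kind the more reliable ωB97M-V/def2-TZVP puts the reaction energy about 8 kcal/mol lower than B3LYP-D3(BJ)/def2-SVP does, which would make it about -89 kcal/mol for this step.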